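`CCCC[S:4]C.C1CC1[CH2:5][Cl:1]`

We have one bond to make, S4-C5, and one to break, C5-Cl1, and here is the whole change on the board: `CCCC[S:4]C.C1CC1[CH2:5][Cl:1]>>CCCC[S@@+:4](C)[CH2:5]C1CC1.[Cl-:1]`. As drawn, from left to right, this step is a bimolecular alkylation of a sulfide by an alkyl halide to a sulfonium salt. Let us take the left side slowly. In `CCCC[S:4]C` the sulfur S4 carries a straight butyl chain and a methyl group. In `[Cl:1][CH2:5]C1CC1` the methylene carbon C5 is joined to Cl1 and to a three-membered carbon ring. On the right side, `CCCC[S@@+:4](C)[CH2:5]C1CC1` has S4 bonded to three carbons with a formal positive charge, and `[Cl-:1]` is Cl1 alone with a formal negative charge. The butyl chain, the methyl group and the ring appear unchanged on both sides of the arrow. Three atoms carry the whole change, then: S4, C5 and Cl1. C5 is the atom in the middle, the one that trades Cl1 for S4. That gives us two bonds to watch at once, and everything we ask from here on is about those two.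

One word on the energies we are about to meet: unless something else is named, an energy here is an electronic energy at B3LYP-D3(BJ)/ma-def2-SVP (with p functions on hydrogen) in a conductor-like polarizable continuum model of acetonitrile, and a barrier is counted from the complex of the two partners; the geometries were optimised in that medium too. The bond orders are of Wiberg's kind, in the IAO basis and the charges are IAO charges. Now we walk the path with our eyes on C5, reading S4-C5 on one side and C5-Cl1 on the other. In the calculation, 2% into the stretch of the path in which the bonds change, the electronic energy at B3LYP-D3(BJ)/ma-def2-SVP (with p functions on hydrogen) in a conductor-like polarizable continuum model of acetonitrile stands at 4.5 kcal/mol above the complex of the two partners; S4-C5 is 3.10 Å long (bond order 0.03), C5-Cl1 is 1.97 Å long (0.84).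

Where does the transition state lie? The transition state comes at 44% of the stretch of the path in which the bonds change. How high is that pass? The calculation finds a barrier in electronic energy above the complex of the two partners at B3LYP-D3(BJ)/ma-def2-SVP (with p functions on hydrogen) in a conductor-like polarizable continuum model of acetonitrile that comes to 13.1 kcal/mol. Next to it stands a barrier in electronic energy above the complex of the two partners at ωB97M-V/def2-TZVP//B3LYP-D3(BJ)/ma-def2-SVP (with p functions on hydrogen) in a conductor-like polarizable continuum model of acetonitrile that comes to 22.0 kcal/mol.

Which of the two bonds has come further at that saddle point? At the transition state, C5-Cl1 is further along than S4-C5. And how does that look once we follow the two bonds along the path: together, or one after the other? Along the path S4-C5 lags behind C5-Cl1. Along the path the bonds change in one stage. Where on the stretch does each bond reach the midpoint of its change? C5-Cl1 is half changed at 35% of the stretch of the path in which the bonds change, and S4-C5 is half changed at 61% of that stretch.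

We return to C5 once more, and to S4-C5 and C5-Cl1 beside it. 49% into the stretch of the path in which the bonds change, the electronic energy at B3LYP-D3(BJ)/ma-def2-SVP (with p functions on hydrogen) in a conductor-like polarizable continuum model of acetonitrile stands at 12.9 kcal/mol above the complex of the two partners; S4-C5 is 2.61 Å long (bond order 0.33), C5-Cl1 is 2.56 Å long (0.30). At 49% of that stretch the path is not yet at its end: the energy there lies 23.7 kcal/mol above the minimum at the product end of the path. Over the whole path we have a reaction energy in electronic energy between the minima at the two ends of the path at B3LYP-D3(BJ)/ma-def2-SVP (with p functions on hydrogen) in a conductor-like polarizable continuum model of acetonitrile that comes to -10.8 kcal/mol.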